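I start with what the forecaster could see. It had the two structures, `[H]/N=C(/C=C\O)OO` and `N=C=CC(O)OO`, the list of bonds that change, the level and the medium. It had no energy, no length, no bond order. I want to follow it from there.

I read the structures myself. With labels the step is `[H]/N=[C:7]([O:4]O)/[CH:9]=[CH:5]\O>>N=[C:7]=[CH:9][CH:5](O)[O:4]O`. O4 belongs to the hydroperoxy group and sits on C7, the carbon that carries the imine nitrogen. C7 is joined to C9, and C9 to C5, the carbon with the hydroxyl group. C7-O4 breaks. C5-O4 forms. C5-C9 drops to a single bond. C7-C9 rises to a double bond. So the hydroperoxy group moves along the three-carbon chain, and C7 ends with two double bonds. The reacting atoms C7, C9, C5 and O4 close a ring of four atoms at the transition state.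

Now the forecaster's reasoning. The forecaster reasoned that a shift through such a four-centre bridge would lack a smooth orbital pathway, and that the lone pairs on O4 could relieve this only in part. It therefore expected a costly climb. The forecaster thought that the hydroxyl group on C5 and the imine nitrogen would take some of that cost away. It expected the product to lie above the reactant, since conjugation would be lost and a cumulated carbon would be made. The forecaster inferred that the saddle point should then be displaced toward the product. The new bond to C5 should be fairly well formed there, and the old bond to C7 should be stretched beyond it.

I turn to the calculation, geometry before energy. The old bond starts from a C7-O4 distance of 1.39 Å at the reactant end of the path. At the saddle point the optimised structure has a C5-O4 distance of 1.90 Å at the transition state. On this forming bond, the forecast of 1.92 Å for C5-O4 was 0.02 Å too long, which counts as a hit. The breaking partner shows a C7-O4 distance of 1.79 Å. The forecast of 2.02 Å for C7-O4 was 0.23 Å too long.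

Next question: how high is the climb? I fix the convention: barriers are counted from the minimum at the reactant end of the path; unless something else is named they are given in electronic energy, in the gas phase, at ωB97M-V/def2-TZVP//B3LYP-D3(BJ)/def2-SVP. The computed path has a 57.1 kcal/mol barrier in electronic energy above the minimum at the reactant end of the path at ωB97M-V/def2-TZVP//B3LYP-D3(BJ)/def2-SVP in the gas phase. For the height, then: the blind forecast of 36.0 kcal/mol for the barrier in electronic energy above the minimum at the reactant end of the path at ωB97M-V/def2-TZVP//B3LYP-D3(BJ)/def2-SVP in the gas phase was 21.1 kcal/mol too low.

One question is left: where on the path does the saddle point sit? A word on terms: by bond order is meant the Wiberg bond order in the IAO basis, by charge the IAO charge, at B3LYP-D3(BJ)/def2-SVP. I take each bond in turn. C5-O4 has covered 46% of the way to its product bond order at the transition state. C7-O4 has covered 52% of the way to its product bond order. As for the average, the two forming and breaking bonds have made 49% of their change in bond order on average. I also note a synchronicity of 0.94 at the transition state. The blind forecast that the transition state would be late does not hold: the saddle point is central.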